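On the board we have `C[c:10]1[cH:7]o[c:9](O)[c:2]1N>>C[C:10]1=[C:2](N)[C@@:9]2(O)O[C@H:7]21`, the first reaction, and `C#Cc1[nH]n[n:11][cH:5]1>>C#CC1=[C+:5][NH:11][N-]N1`, the second reaction. Each arrow has one molecule on its left and one on its right, and each molecule on the left is a five-membered ring with heteroatoms in it. We take them one at a time and read off what is bonded to what.

What goes into the first reaction is a furan, `C[c:10]1[cH:7]o[c:9](O)[c:2]1N`. We walk around the ring from the oxygen. On one side of the oxygen sits C9, which bears a hydroxy group. Next comes C2 with an amino group, then C10 with a methyl group, then C7 with the one ring hydrogen, and C7 is bonded back to the oxygen. Three of the four ring carbons carry a group other than hydrogen.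

Now the product, `C[C:10]1=[C:2](N)[C@@:9]2(O)O[C@H:7]21`. The two carbons that flank the oxygen are joined to each other: C9-C7 forms. Every bond of the furan ring is still there on the right. The three carbon-carbon bonds of the old ring change their order in the drawing. C9-C2 drops to a single bond. C2-C10 rises to a double bond. C10-C7 drops to a single bond. The new bond cuts the five-membered ring in two. On one side lies a three-membered ring made of the oxygen and its two carbon neighbours, an epoxide; on the other lies a four-membered ring of carbons alone with one double bond in it. The amino group and the methyl group end up on the two carbons of the double bond, the hydroxy group on one ring-fusion carbon and the ring hydrogen on the other. Both fusion carbons are drawn as stereocentres on the right, and the left side has none. All seven hydrogens stay on the atoms they started on.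

The level is ωB97M-V/def2-TZVP on geometries from B3LYP-D3(BJ)/def2-SVP in the gas phase throughout; each barrier is counted from the minimum at the reactant end of the path. Zero-point and thermal terms come from a frequency calculation at B3LYP-D3(BJ)/def2-SVP, at 298.15 K. For the first reaction, in kcal/mol: 85.9 in electronic energy, 83.6 with zero-point energy, 83.5 as an enthalpy, 83.5 as a free energy (harmonic, 1 atm), 83.7 as a free energy (low modes after Grimme, 1 M).

What goes into the second reaction is a triazole, `C#Cc1[nH]n[n:11][cH:5]1`. Its ring holds three nitrogens in a row and two carbons. One carbon bears an ethynyl group and is bonded to the nitrogen that carries a hydrogen. The other carbon is C5, which carries H5 and is bonded to N11, the nitrogen at the other end of the row. N11 has no hydrogen on the left side of the arrow. The change is a hop of one atom to its ring neighbour: C5-H5 breaks and N11-H5 forms. The ring itself stays closed and keeps its five atoms. The product, `C#CC1=[C+:5][NH:11][N-]N1`, has hydrogens on both outer nitrogens. C5 is left with two neighbours and is drawn with a formal positive charge, and the middle nitrogen is drawn with a formal negative charge. The two ring carbons are drawn with a double bond between them, and the ethynyl group is untouched. What is there at the end that was not there at the start is a pair of formal charges and a ring carbon bare of hydrogen.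

From electronic energy to free energy, the second reaction's barrier in kcal/mol reads 86.7 (electronic energy), 82.7 (zero-point energy added), 82.8 (enthalpy), 82.7 (free energy, harmonic, 1 atm), 82.7 (free energy, low modes after Grimme, 1 M). Moving the standard state from 1 atm to 1 M leaves both free-energy barriers as they are: in each reaction one species goes in and one saddle point comes out. The low modes' treatment after Grimme moves the first reaction's barrier by about +0.1 and the second's by about 0.0 kcal/mol in the last step, apart from the standard state.

Now we set the two drawings next to each other. Both start from a five-membered ring, and both keep every atom in one molecule. The furan gains a bond between two ring carbons and ends as a bicycle; the triazole keeps its one ring and moves a single atom to the next position. The furan's product is drawn neutral at every atom; the triazole's carries two formal charges. The ring atoms differ, and the substituents differ: hydroxy, amino and methyl groups on one ring, an alkyne on the other.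

Reading the two lists of changing bonds against each other, one or more of the bonds that form or break in the second reaction end at a hydrogen atom, in the first reaction none does; both start from one molecule and end as one. For the ring closure in the furan and the hydrogen shift in the triazole, the two barriers lie within 1.0 kcal/mol of each other at both ends of the series, in electronic energy and in free energy (low modes after Grimme, 1 M). Where a hydrogen travels in one drawing and ring carbons alone rearrange in the other, zero-point energy shifts the second reaction's barrier by -4.0 and the first reaction's by -2.3 kcal/mol; 1.7 kcal/mol lies between the two steps, and the lower one is the second reaction's. Counting bonds to hydrogen off the drawings, we find three on the methyl group, one on the ring carbon, one on the hydroxy group and two on the amino group of the furan, and one each on the alkyne end, the ring nitrogen and the ring carbon of the triazole. In the computed spectra, above 2,500 cm-1 the first reaction has seven modes in the reactant and seven at the saddle point, the second three and two; in both the first count equals the number of bonds to hydrogen atoms. Sorted into bonds to hydrogen and everything else, of the two zero-point steps the modes above 2,500 cm-1 give -0.3 in the first reaction and -4.7 kcal/mol in the second, 4.4 kcal/mol apart, the lower in the second reaction; all other modes together give -2.0 in the first and +0.7 kcal/mol in the second. Taking our furan and our triazole as one pair, the zero-point step is the lower where a hydrogen is among the atoms whose bonds form or break, as in 79 of 100 pairs of this kind. The modes above 2,500 cm-1 are the stretches of the bonds to hydrogen; in the second reaction the one such bond that breaks has no stretch of that kind at the saddle point: it has become the motion over the barrier, which carries no zero-point energy: so the second reaction's barrier with zero-point energy falls. Among ring reorganisations of one molecule with every hydrogen staying put, the first reaction's zero-point step, -2.3 kcal/mol, lies between the first and the last tenth of the 5,257 reactions from one molecule with no hydrogen among the atoms whose bonds form or break: median -1.9, first and last tenth -3.3 and -0.8 kcal/mol. Hydrogen shifts from carbon to nitrogen form a family too, and the second reaction's zero-point step, -4.0 kcal/mol, lies between the first and the last tenth of the 624 reactions from one molecule, where a hydrogen goes from carbon to nitrogen: median -3.9, first and last tenth -4.9 and -3.1 kcal/mol.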